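`C[Si](C)(C)[CH:5]=[N+:7]=[N-:4].[CH:8]#[CH:3]>>C[Si](C)(C)[C@@H:5]1[N:7]=[N:4][CH:3]=[CH:8]1`

`c1ccc([CH:5]=[N+:7]=[N-:4])cc1.[CH:8]#[CH:3]>>c1ccc([C@@H:5]2[N:7]=[N:4][CH:3]=[CH:8]2)cc1`

Each of the two reactions drawn here, read from left to right, is a 1,3-dipolar cycloaddition of a diazo compound to an alkyne.

The single change between the two structures is the group on C5: a trimethylsilyl group in the trimethylsilyl member, a phenyl group in the phenyl member. In the trimethylsilyl member, silicon is bonded directly to C5 and carries three methyl groups; in the phenyl member, a carbon of the six-membered ring is bonded directly to C5. In both members, C5 also bears one hydrogen and is the carbon end of the diazo unit C5, N7, N4, drawn with a positive formal charge on N7 and a negative one on N4. The partner in both members is ethyne, with C8 and C3 joined by a triple bond. Two bonds form, C5-C8 and N4-C3, and none breaks, so the changed group stands on an atom that gains a bond. C5-N7 drops to a single bond, and C8-C3 is drawn as a double bond in the product. Each product is a neutral five-membered ring of C5, N7, N4, C3 and C8, with a double bond between N7 and N4 and another between C3 and C8; C5 is its one saturated ring atom.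

The kind of energy and the medium stay the same throughout: electronic energy, in the gas phase; a gap is called only where it is larger than 1.0 kcal/mol; either member's barrier starts from the separated molecules; both levels are asked on one set of geometries, optimised at B3LYP-D3(BJ)/def2-SVP.

At M06-2X/def2-TZVP one finds a barrier of 18.4 kcal/mol for the trimethylsilyl member and of 17.5 kcal/mol for the phenyl member, a gap of 0.9 kcal/mol: too close to call.

For the trimethylsilyl member the barrier at ωB97M-V/def2-TZVP is 17.0 kcal/mol, for the phenyl member it is 15.8 kcal/mol; between the two lies a gap of 1.2 kcal/mol, the phenyl member being the lower.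

Set against M06-2X/def2-TZVP, ωB97M-V/def2-TZVP moves the trimethylsilyl member's barrier by -1.4 kcal/mol and the phenyl member's by -1.7 kcal/mol; with its sign, as the phenyl member's barrier less the trimethylsilyl member's, the gap reads -0.9 kcal/mol and then -1.2 kcal/mol: a move of 0.3 kcal/mol.

With 329 pairs of 315 reactions of this class counted, 1.7 kcal/mol is the median size of a barrier's move and 0.2 kcal/mol that of a gap's; eight of ten gaps move by 0.5 kcal/mol or less; where the gap is called at M06-2X/def2-TZVP, in 252 pairs, the order holds at ωB97M-V/def2-TZVP in 239, turns in none and is too close to call in 13; this pair is among those counted.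

With a further pair of the class in view, take the gap at M06-2X/def2-TZVP as the estimate of the gap at ωB97M-V/def2-TZVP, usually to within 0.5 kcal/mol; against a gap's 0.2 kcal/mol, a barrier's own median move is 1.7 kcal/mol: twice as much or more; these numbers leave aside how near either level comes to the truth.

This pair's gap moves by 0.3 kcal/mol, within the 0.5 kcal/mol that eight of ten keep; too close to call at M06-2X/def2-TZVP, the pair's order is called at ωB97M-V/def2-TZVP: the phenyl member has the lower barrier.

How often such an estimate holds was counted on some computed cases of the class; for further cases it may hold less often.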